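Which bonds change in `O=[c:6]1[o:2][c:3](-c2ccncc2)[n:4][s:8]1>>O=[C:6]=[O:2].c1cc([C:3]#[N+:4][S-:8])ccn1`, and how large is the barrier of this step?

In `O=[c:6]1[o:2][c:3](-c2ccncc2)[n:4][s:8]1`, C3 carries a pyridine ring, joined through the carbon opposite that ring's nitrogen, and C6 carries an unlabelled exocyclic oxygen as its carbonyl group. As drawn, from left to right, this step is a loss of carbon dioxide from a 1,3,4-oxathiazol-2-one to a nitrile sulfide.

The five-membered ring runs C6, O2, C3, N4, S8 and back to C6, and it holds three heteroatoms: O2, N4 and S8. C6 stands between O2 and S8, with the carbonyl oxygen as its third neighbour. C3 stands between O2 and N4, with the pyridine ring as its third neighbour. N4 is joined to C3 and S8 and bears no further group. S8 is joined to N4 and C6 and bears no further group either. No hydrogen sits on any atom of this ring, and no bond of the pyridine ring stands among those that change.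

Two bonds break: C3-O2 and S8-C6. They divide the ring into two fragments: C6 and O2 with the carbonyl oxygen on one side, and C3, N4 and S8 with the pyridine ring on the other. The nitrogen-sulfur bond stays in place. In `O=[C:6]=[O:2]`, C6-O2 rises to a double bond, and C6 now bears two double bonds to oxygen. In `c1cc([C:3]#[N+:4][S-:8])ccn1`, C3-N4 is drawn as a triple bond, C3 bears N4 and the pyridine ring, N4 carries a formal positive charge, and S8, now terminal, carries a formal negative charge.

The geometries come from B3LYP-D3(BJ)/def2-SVP; the barriers, electronic energies in the gas phase, count from the reactant at its lowest located minimum. +1.2 kcal/mol: by so much this step's barrier moves from M06-2X/def2-TZVP, 41.9 kcal/mol, to ωB97M-V/def2-TZVP, 43.1 kcal/mol. The class's own record, 170 steps computed alike: a median move of +1.1 kcal/mol, eight of ten from +0.7 kcal/mol to +1.2 kcal/mol: this step lies at the upper edge of that span. What to allow for on a next step of this class computed alike: 0.4 kcal/mol around the barrier at M06-2X/def2-TZVP with the class's median added, as in eight of ten or more of these steps. For this step too the sum came within the allowance: 43.0 kcal/mol, 0.1 kcal/mol from its barrier at ωB97M-V/def2-TZVP; taken as it is, the barrier at M06-2X/def2-TZVP misses that at ωB97M-V/def2-TZVP by 1.2 kcal/mol; this step is one of the 170 steps counted.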